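On the left of `Cl[C:5]1=[CH:8][C@H:3](c2ccccc2)[N:6]=[N:1][CH2:7]1>>Cl[C:5](/[CH:8]=[CH:3]\c1ccccc1)=[CH2:7].[N:6]#[N:1]`, a phenyl group and one hydrogen sit on C3, C7 is a methylene carbon, and a chlorine atom sits on C5, the neighbour of C7. The step drawn here, read from left to right, is a retro-Diels-Alder loss of dinitrogen from a 3,6-dihydropyridazine to a diene.

The reactant is a six-membered ring with two adjacent nitrogen atoms. From the stereocentre C3, the ring runs through N6, N1 and C7 to C5 and C8. C5 and C8 share the one carbon-carbon double bond of the ring, C8 carries one hydrogen, and N1 and N6 share a double bond. The right side holds two separate molecules: an open-chain diene and dinitrogen, in which N1 and N6 share a triple bond. C3-N6 and C7-N1 break, which opens the ring, and no bond forms between atoms that were unbonded on the left. C3-C8 rises to a double bond and C5-C7 rises to a double bond, while C8-C5 drops to a single bond. N1-N6 rises to a triple bond. The carbon chain of the diene runs C7, C5, C8, C3, with C7 as a terminal methylene carbon. The C3-C8 double bond is drawn Z, with the phenyl group and C5 on the same side, and C3 is no longer a stereocentre.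

Both levels are run on one set of geometries, from B3LYP-D3(BJ)/def2-SVP; reaction energies are differences between the separate, relaxed molecules of the two sides; the energies are electronic, in the gas phase. This step's reaction energy reads -35.9 kcal/mol at B3LYP/def2-SVP and -31.2 kcal/mol at B3LYP-D3(BJ)/def2-SVP: the reaction energy shifts by +4.7 kcal/mol. Within the class, over 345 counted steps, the shift has a median of +3.9 kcal/mol, eight of ten from +3.3 kcal/mol to +5.6 kcal/mol; among those counted, this step lies inside that span. For a further step in this class, the class's rule gives its reaction energy at B3LYP-D3(BJ)/def2-SVP as the one at B3LYP/def2-SVP plus 3.9 kcal/mol, usually to within 1.7 kcal/mol (how far the span above reaches from its median); it is the shift's spread that the margin measures: how near either level comes to the true value is another matter. This step by the rule: -35.9 kcal/mol plus 3.9 kcal/mol comes to -32.0 kcal/mol; the value computed at B3LYP-D3(BJ)/def2-SVP is -31.2 kcal/mol, a gap of 0.8 kcal/mol, inside the margin.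

How often such an estimate holds was counted on some computed cases of the class; for further cases it may hold less often.

This step's reaction energy is better taken from ωB97M-V/def2-TZVP, which on the same geometries gives -36.2 kcal/mol.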